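`C[C:3](=[O:6])[N:8](c1cccc(F)c1)[SiH3:7]`

The reactant's nitrogen, N8, carries three groups: an acetyl group joined through C3, a silyl group joined through Si7, and a phenyl ring with a fluorine meta to the ring carbon bound to N8. C3, the neighbour of N8, carries a methyl group and a double bond to O6, so the reactant `CC(=O)N([SiH3])c1cccc(F)c1` is an acetanilide with a silyl group on its nitrogen. The product is `C/C(=N\c1cccc(F)c1)O[SiH3]`, a silyl imidate. The reaction as drawn, with its labels, is `C[C:3](=[O:6])[N:8](c1cccc(F)c1)[SiH3:7]>>C/[C:3]([O:6][SiH3:7])=[N:8]\c1cccc(F)c1`. As drawn, from left to right, this step is a 1,3-shift of a silyl group from nitrogen to oxygen. Both molecules are neutral and hold the same atoms. Si7-O6 is the new bond on the product side, and Si7-N8 is gone. N8-C3 rises to a double bond, and C3-O6 drops to a single bond. O6 is a carbonyl oxygen on the reactant side, with C3 as its sole neighbour; on the product side it bridges C3 and Si7. N8 has two neighbours on the product side, C3 and the ring carbon. C3 has three there: the methyl group, N8 and O6. Electronic energies in the gas phase are used throughout; the geometries come from B3LYP-D3(BJ)/def2-SVP and stay the same at both levels; each reaction energy is taken between the reactant and the product, each at its lowest located minimum. From B3LYP/def2-SVP to B3LYP-D3(BJ)/def2-SVP this step's reaction energy goes from 0.4 kcal/mol to 2.4 kcal/mol, a shift of +2.0 kcal/mol. Within the class, over 198 counted steps, the median shift is +1.9 kcal/mol and eight of ten fall between +1.0 kcal/mol and +3.6 kcal/mol; this step, one of those counted, lies inside that span. For a further step of this class, the reaction energy at B3LYP-D3(BJ)/def2-SVP is estimated as the one at B3LYP/def2-SVP plus 1.9 kcal/mol; the margin is 1.7 kcal/mol, as far as that span reaches from the median; such a margin covers the move from one level to the other and says nothing of the error left at the second. On this step: 0.4 kcal/mol plus 1.9 kcal/mol gives 2.3 kcal/mol; the value computed at B3LYP-D3(BJ)/def2-SVP is 2.4 kcal/mol; the difference, 0.1 kcal/mol, is inside the margin.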